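`O=[CH:6][O:9][CH2:3][OH:2]`

Which bonds change when hydroxymethyl formate comes apart into formaldehyde and formic acid, and what does the barrier of this step come to? The bonds change in a ring of four reacting atoms at the saddle point, C6, O9, C3 and O2, in the reaction `O=[CH:6][O:9][CH2:3][OH:2]>>[O:9]=[CH2:3].O=[CH:6][OH:2]`. A carbon-oxygen bond forms, two carbon-oxygen bonds break and a carbon-oxygen single bond becomes a double bond: this pattern the step shares with the other members of its class, steps that start from one molecule, all from two public data sets, all recomputed at one level. Of a structure only the changing bonds, and which of them have an atom in common, decide on membership; 10 non-hydrogen atoms is the largest member's size. The reactant is one open chain. C6 is a formyl carbon: it bears one hydrogen and a doubly bonded oxygen. O9 is the ester oxygen, the bridge between C6 and C3. C3 is a methylene carbon with two hydrogens, and it also holds O2, the oxygen of the terminal hydroxyl group, which carries one hydrogen. Along the chain, C3 and O9 stand between O2 and C6, and no bond joins O2 to C6 in the reactant. In this step C6-O2 forms, C6-O9 breaks, C3-O2 breaks, and C3-O9 rises to a double bond. The new bond gives formic acid, in which C6 now bears the hydroxyl oxygen O2 as well as its doubly bonded oxygen and its hydrogen. The new double bond gives formaldehyde, in which C3 now bears O9 as its one oxygen.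

One level throughout, B3LYP-D3(BJ)/def2-SVP, gas phase, geometries and harmonic frequencies included; in this class one molecule passes through the saddle point; each barrier is taken from the minimum at the reactant end of the path. No vibration is ever at rest; what all of them keep at absolute zero is the zero-point energy, and its change enters the barrier. This step's barrier goes from 53.7 kcal/mol in electronic energy to 51.6 kcal/mol with zero-point energy: by -2.1 kcal/mol. 110 of this class's steps give a median correction of -2.7 kcal/mol; their middle four fifths span -3.4 kcal/mol to -1.6 kcal/mol; the step told here lies inside that range. To estimate a further step of this class, take 2.7 kcal/mol off its electronic barrier and expect to be within 1.1 kcal/mol, as for at least four in five counted steps. Applied here the rule yields 51.0 kcal/mol, the calculation 51.6 kcal/mol; that leaves 0.6 kcal/mol, which is inside the margin.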